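`C=[C:8](C)[CH:5]=O.N/[CH:2]=[CH:1]\N`

The ring of four reacting atoms at the saddle point, C8, C2, C1 and C5, is where this answer starts: in `C=[C:8](C)[CH:5]=O.N/[CH:2]=[CH:1]\N>>C=[C:8](C)[C@@H:2](N)[C@@H:1](N)[CH:5]=O`, which bonds change within that ring, and what barrier does the step have? The steps classed with this one are steps that start from two molecules, taken from a public data set and computed anew; they share one pattern of bonds with it: two carbon-carbon bonds form, a carbon-carbon bond breaks and a carbon-carbon double bond becomes a single bond. Membership goes by the changing bonds and by which of them share an atom, not by what else the molecules bear; the largest member has 10 non-hydrogen atoms. The first molecule is an unsaturated aldehyde. C8 is an alkene carbon: it carries a methylene end through its double bond, a methyl group, and C5 through a single bond. C5 is the aldehyde carbon, with its oxygen and one hydrogen. The second molecule is an alkene with the double bond C1-C2. C1 and C2 each carry one amino group and one hydrogen, and the two amino groups are drawn cis across that bond. In the step, C8-C5 breaks, which takes the aldehyde group off C8. C5-C1 forms, which gives that group a new carbon neighbour. C8-C2 forms as well, and C1-C2 drops to a single bond. In the product, C2 and C1 stand between C8 and C5: C8 now bears C2 in place of C5, C2 bears an amino group, a hydrogen and C1, and C1 bears an amino group, a hydrogen and the aldehyde group. C2 and C1 are both drawn as stereocentres. In this class two molecules meet at the saddle point; its barriers here are measured from the separated molecules, at B3LYP-D3(BJ)/def2-SVP, on that level's own geometries and harmonic frequencies, each gas ideal at 1 atm, 298.15 K. To the electronic barrier are added the changes in zero-point energy and thermal enthalpy and the entropy term, which is minus the temperature times the change in entropy. A correction of +14.9 kcal/mol leads from this step's barrier of 43.3 kcal/mol in electronic energy to 58.2 kcal/mol in free energy. Two molecules become one unit at the saddle point, so free motion turns into vibration: the entropy term alone comes to +14.9 kcal/mol. Four in five of 186 counted steps of the class show a correction from +12.2 kcal/mol to +15.2 kcal/mol, median +13.8 kcal/mol; this step's correction lies inside that range. On a further step of the class add 13.8 kcal/mol to the electronic barrier and keep a margin of 1.6 kcal/mol: that held in at least four of five counted steps. Tried on this step: 43.3 kcal/mol and 13.8 kcal/mol add up to 57.1 kcal/mol; the calculation gives 58.2 kcal/mol: 1.1 kcal/mol off, inside the margin.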